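Both reactions share one skeleton and the same labels on the reacting atoms. The phenoxy member as drawn is `C[C:3]#[N+:7][CH-:9][C:6](Oc1ccccc1)=[C:8](C)[CH3:4]>>C/[CH:3]=[N:7]/[CH:9]=[C:6](/Oc1ccccc1)[C:8](C)=[CH2:4]`, and the propanoyl member as drawn is `CCC(=O)[C:6]([CH-:9][N+:7]#[C:3]C)=[C:8](C)[CH3:4]>>CCC(=O)/[C:6](=[CH:9]/[N:7]=[CH:3]/C)[C:8](C)=[CH2:4]`. Reading either drawing from left to right, H4 starts on the methyl carbon C4 and ends on C3, the carbon triple-bonded to N7. H4-C4 breaks and H4-C3 forms. In the same step C4-C8 rises to a double bond, C6-C9 rises to a double bond, C3-N7 drops to a double bond and C8-C6 drops to a single bond.

The one thing changed is the group on C6: a phenoxy group, joined through its oxygen, in one member, and a propanoyl group, joined through its carbonyl carbon, in the other. C6 itself makes and breaks no bond to H4. It stands next to C8, which carries C4, and next to C9, which leads through N7 to C3.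

Anyone choosing between these two substrates has three questions. How high is each barrier? Where does H4 stand at the top of the climb? Where does each step end?

The setting, unless another is named: electronic energy, ωB97M-V/def2-TZVP//B3LYP-D3(BJ)/def2-SVP, the gas phase, with a barrier measured from the reactant at its lowest located minimum. In the calculation, going from the phenoxy member to the propanoyl member lowers the barrier in electronic energy above the reactant at its lowest located minimum at ωB97M-V/def2-TZVP//B3LYP-D3(BJ)/def2-SVP in the gas phase by 3.3 kcal/mol, from 15.9 kcal/mol to 12.6 kcal/mol.

Now the top of the climb, with H4 on its way across. Bond orders are Wiberg bond orders in the IAO basis, at B3LYP-D3(BJ)/def2-SVP. Start on the side of C4: the bond to ask about is H4-C4, and then H4-C3 at the receiving end. How long is each in the phenoxy member? The optimised structure answers with H4-C4 at the transition state of the phenoxy member, 1.29 Å, is shorter than H4-C3, 1.45 Å. Turning to the propanoyl member, H4-C4 at the transition state of the propanoyl member, 1.28 Å, is shorter than H4-C3, 1.47 Å.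

How far has each bond come on its way from reactant to product? For the first member, at the transition state of the phenoxy member, H4-C4 and H4-C3 are about equally far along. For the second, at the transition state of the propanoyl member, H4-C4 and H4-C3 are about equally far along. Setting the two members side by side, the two members are about the same in the H4-C3 distance, the H4-C4 distance, the mean share of their change in bond order that the two forming and breaking bonds have made and the synchronicity, all at the transition state.

Where does each step end, once the former H4 sits on C3? For the two drawn products, the reaction energy in electronic energy between the reactant and the product, each at its lowest located minimum at ωB97M-V/def2-TZVP//B3LYP-D3(BJ)/def2-SVP in the gas phase for the phenoxy member, -25.8 kcal/mol, is higher than that for the propanoyl member, -28.2 kcal/mol.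

For a last look at the two barriers, the barrier in electronic energy above the reactant at its lowest located minimum at B3LYP-D3(BJ)/def2-SVP in the gas phase for the phenoxy member, 13.4 kcal/mol, is higher than that for the propanoyl member, 8.6 kcal/mol.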